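In `N#CC/[CH:1]=[S+:5]/[O-:2]` the carbon C1 carries a cyanomethyl group and one hydrogen and is double-bonded to S5, which bears O2. In `CC(C)(C)[C:7]#[CH:9]` C7 carries a tert-butyl group and the terminal carbon C9 one hydrogen. The reaction as drawn is `N#CC/[CH:1]=[S+:5]/[O-:2].CC(C)(C)[C:7]#[CH:9]>>CC(C)(C)[C:7]1=[CH:9][O:2][S:5][C@@H:1]1CC#N`.

The step drawn here, read from left to right, is a 1,3-dipolar cycloaddition of a sulfine (a thiocarbonyl oxide) to an alkyne.

Which bonds change? C1-C7 and O2-C9 form, C1-S5 drops to a single bond, C7-C9 drops to a double bond, and a ring of five atoms closes.

How high should the barrier be? The forecaster judged the alkyne unactivated, with only a fair frontier-orbital match to the sulfine. It thought the sulfine a weak dipole with a fairly large orbital gap. The tert-butyl group and the cyanomethyl arm should get in each other's way, and the alkyne should have to bend out of linearity.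

How much energy should the ring closure release? The forecaster reasoned that a carbon-carbon and a carbon-oxygen sigma bond would replace the alkyne pi bond and the polarized carbon-sulfur pi bond. It expected the charge-separated dipole to be quenched into a neutral ring. It also expected the weak sulfur-oxygen single bond and the unusual ring to give some of that energy back.

What does the calculation give for the barrier? Unless something else is named, an energy here is an electronic energy at ωB97M-V/def2-TZVP on geometries from B3LYP-D3(BJ)/def2-SVP in the gas phase, and a barrier is counted from the separated molecules. The calculation arrives at a barrier of 24.6 kcal/mol in electronic energy above the separated molecules at ωB97M-V/def2-TZVP//B3LYP-D3(BJ)/def2-SVP in the gas phase. The blind forecast of 24.0 kcal/mol for the barrier in electronic energy above the separated molecules at ωB97M-V/def2-TZVP//B3LYP-D3(BJ)/def2-SVP in the gas phase was 0.6 kcal/mol too low, which counts as a hit.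

What becomes of that number in other kinds of energy? The first correction brings a barrier of 25.8 kcal/mol in electronic energy with zero-point energy above the separated molecules at ωB97M-V/def2-TZVP//B3LYP-D3(BJ)/def2-SVP in the gas phase. Then comes a barrier of 25.3 kcal/mol in enthalpy above the separated molecules at ωB97M-V/def2-TZVP//B3LYP-D3(BJ)/def2-SVP in the gas phase. Next stands a barrier of 37.9 kcal/mol in free energy (harmonic, 1 atm) above the separated molecules at ωB97M-V/def2-TZVP//B3LYP-D3(BJ)/def2-SVP in the gas phase. The change of standard state gives a barrier of 36.0 kcal/mol in free energy (harmonic, 1 M) above the separated molecules at ωB97M-V/def2-TZVP//B3LYP-D3(BJ)/def2-SVP in the gas phase.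

The treatment of low modes after Grimme places each vibration's entropy between that of a harmonic oscillator and that of a free rotor, the softer the vibration the closer to the rotor, while zero-point energy and enthalpy stay harmonic. That treatment yields a barrier of 38.7 kcal/mol in free energy (low modes after Grimme, 1 atm) above the separated molecules at ωB97M-V/def2-TZVP//B3LYP-D3(BJ)/def2-SVP in the gas phase. Its counterpart is a barrier of 36.8 kcal/mol in free energy (low modes after Grimme, 1 M) above the separated molecules at ωB97M-V/def2-TZVP//B3LYP-D3(BJ)/def2-SVP in the gas phase.

How does the level of theory bear on the same geometries? With the saddle point and the minima on both sides kept as optimised at B3LYP-D3(BJ)/def2-SVP, the barrier in electronic energy above the separated molecules in the gas phase comes to 13.7 kcal/mol at B3LYP-D3(BJ)/def2-SVP, 22.3 kcal/mol at B3LYP/6-31G(d), 19.3 kcal/mol at M06-2X/6-311+G(d,p), 17.6 kcal/mol at M06-2X/6-31G(d) and 24.6 kcal/mol at ωB97M-V/def2-TZVP. Against the geometry's own level, in electronic energy in the gas phase, the change from B3LYP-D3(BJ)/def2-SVP to B3LYP/6-31G(d)//B3LYP-D3(BJ)/def2-SVP raises the barrier, counted from the separated molecules, by 8.6 kcal/mol. Likewise, in electronic energy in the gas phase, the change from B3LYP-D3(BJ)/def2-SVP to M06-2X/6-31G(d)//B3LYP-D3(BJ)/def2-SVP raises the barrier, counted from the separated molecules, by 3.8 kcal/mol, and in electronic energy in the gas phase, the change from B3LYP-D3(BJ)/def2-SVP to M06-2X/6-311+G(d,p)//B3LYP-D3(BJ)/def2-SVP raises the barrier, counted from the separated molecules, by 5.6 kcal/mol.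

Two continuum media remain. Going from the gas phase to a conductor-like polarizable continuum model of toluene at B3LYP-D3(BJ)/def2-SVP, in electronic energy, raises the barrier, counted from the separated molecules, by 1.9 kcal/mol, and going from the gas phase to the SMD (solvation model based on density) continuum model of toluene at B3LYP-D3(BJ)/def2-SVP, in electronic energy, raises the barrier, counted from the separated molecules, by 1.8 kcal/mol. In the same way, going from the gas phase to a conductor-like polarizable continuum model of acetonitrile at B3LYP-D3(BJ)/def2-SVP, in electronic energy, raises the barrier, counted from the separated molecules, by 3.5 kcal/mol, and going from the gas phase to the SMD (solvation model based on density) continuum model of acetonitrile at B3LYP-D3(BJ)/def2-SVP, in electronic energy, raises the barrier, counted from the separated molecules, by 2.7 kcal/mol.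

Where does the step lead? The step ends at a reaction energy in electronic energy between the separate, relaxed molecules of the two sides at ωB97M-V/def2-TZVP//B3LYP-D3(BJ)/def2-SVP in the gas phase that comes to -52.5 kcal/mol. The blind forecast of -38.0 kcal/mol for the reaction energy in electronic energy between the separate, relaxed molecules of the two sides at ωB97M-V/def2-TZVP//B3LYP-D3(BJ)/def2-SVP in the gas phase was 14.5 kcal/mol too high. The path closes with a reaction energy in electronic energy between the minima at the two ends of the path at ωB97M-V/def2-TZVP//B3LYP-D3(BJ)/def2-SVP in the gas phase that comes to -47.4 kcal/mol. Its end points also carry a reaction energy in electronic energy between the minima at the two ends of the path at B3LYP-D3(BJ)/def2-SVP in the gas phase that comes to -57.7 kcal/mol.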